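What has to happen to `O=[C:9]([C:1]#[N:3])[CH:5]=[O:7]` before carbon monoxide can leave it? Three bonds change as drawn: N3-H5 forms, C5-H5 breaks, C5-C9 breaks. H5 starts on the aldehyde carbon C5 and ends on the nitrile nitrogen N3. C5 keeps only O7 and departs as `[C-:5]#[O+:7]`. What remains is `O=[C:9]=[C:1]=[NH:3]`, a chain in which C9, C1 and N3 are joined by double bonds as drawn. At the saddle point the reacting atoms form a ring of five atoms, which can be traced from the labels: H5, C5, C9, C1, N3 and back to H5.

A sceptic asks at once which convention any energy of this step obeys. Here the level is B3LYP-D3(BJ)/def2-SVP in the gas phase and the energies are given in electronic energy, unless something else is named; a barrier is counted from the minimum at the reactant end of the path. The saddle point and the minima on both sides of it were optimised there, and every other level is a single point on those geometries.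

How high is the climb at the geometry's own level? The calculation gives a barrier of 39.1 kcal/mol in electronic energy above the minimum at the reactant end of the path at B3LYP-D3(BJ)/def2-SVP in the gas phase. And where does the path end? The calculation gives a reaction energy of 33.0 kcal/mol in electronic energy between the minima at the two ends of the path at B3LYP-D3(BJ)/def2-SVP in the gas phase.

A barrier is always a barrier at some level. How does this one answer to a change of functional and basis set? Take the first alternative. The calculation gives a barrier of 41.8 kcal/mol in electronic energy above the minimum at the reactant end of the path at M06-2X/def2-TZVP//B3LYP-D3(BJ)/def2-SVP in the gas phase. As for the shift, going from B3LYP-D3(BJ)/def2-SVP to M06-2X/def2-TZVP//B3LYP-D3(BJ)/def2-SVP, in electronic energy in the gas phase, raises the barrier, counted from the minimum at the reactant end of the path, by 2.7 kcal/mol. For the two ends of the path the same level yields a reaction energy of 33.1 kcal/mol in electronic energy between the minima at the two ends of the path at M06-2X/def2-TZVP//B3LYP-D3(BJ)/def2-SVP in the gas phase.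

What does the second alternative say of the same questions? For the ends of the path the calculation gives a reaction energy of 32.3 kcal/mol in electronic energy between the minima at the two ends of the path at ωB97M-V/def2-TZVP//B3LYP-D3(BJ)/def2-SVP in the gas phase. For the climb it gives a barrier of 42.1 kcal/mol in electronic energy above the minimum at the reactant end of the path at ωB97M-V/def2-TZVP//B3LYP-D3(BJ)/def2-SVP in the gas phase. Set against the geometry's own level, going from B3LYP-D3(BJ)/def2-SVP to ωB97M-V/def2-TZVP//B3LYP-D3(BJ)/def2-SVP, in electronic energy in the gas phase, raises the barrier, counted from the minimum at the reactant end of the path, by 3.0 kcal/mol.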